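A forecaster saw the structures and the list of changing bonds, and none of the computed numbers. The step as drawn is `[C@H]1(C[C:8](=[CH:1][C@H](SCC)[C@]21N(Cc1ccc(Cl)cc1)C(=O)CO2)[O:6][CH2:7][CH:2]=[CH2:5])SCC>>CCS[C@H]1[C@H:1]([CH2:5][CH:2]=[CH2:7])[C:8](=[O:6])C[C@H]([C@]21OCC(N2Cc1ccc(cc1)Cl)=O)SCC`. Read left to right, the step is the Claisen rearrangement of an allyl enol ether. The reactant has a six-membered carbocycle with a spiro carbon, and that carbon also belongs to a five-membered ring holding oxygen, nitrogen and a lactam carbonyl. An ethylthio group stands on each ring neighbour of the spiro carbon, and a para-chlorobenzyl group stands on the nitrogen. The chain C7, C2, C5 hangs on O6, which is bonded to C8 of the ring double bond C8-C1. In the drawing C5-C1 forms and C7-O6 breaks. C8-C1 turns into a single bond and O6-C8 becomes double, while C2-C7 rises to a double bond and C5-C2 becomes single.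

The forecaster reasoned that the new carbonyl would make the step clearly exothermic. It expected a loose transition state with bond breaking ahead of bond making. The forecaster pictured an allyl cation paired with an enolate-like fragment. The forecaster judged that alkyl substitution at C8 would favour cleavage of C7-O6. The forecaster expected C7-O6 to be clearly stretched. The forming bond C5-C1 should be long, and the groups around C1 could lengthen it a little. For the height, the forecaster reasoned from the parent rearrangement as a reference. Substitution at the oxygen-bearing carbon should lower that barrier, and the groups near C1 should return part of the reduction.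

A neural network potential named OrbMol v2 provided both geometries and energies. Throughout what comes next, the zero is the reactant-side minimum, in gas-phase electronic energy. The drawn step carries a reaction energy of -16.5 kcal/mol from the first minimum to the last. The calculation assigns it a barrier of 30.5 kcal/mol; the blind forecast of 28.0 kcal/mol for the barrier ended up 2.5 kcal/mol too low. The path began from one starting conformer.

Bond orders are of Wiberg's kind, from GFN2-xTB. The two bonds at C8 show a bond order of 1.42 for C8-C1 at the saddle and a bond order of 1.39 for O6-C8. The allyl carbons show a bond order of 1.40 for C2-C7 and a bond order of 1.53 for C5-C2. The bond that forms and the bond that breaks carry a bond order of 0.34 for C5-C1 and a bond order of 0.42 for C7-O6.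

The breaking bond has C7-O6 measuring 1.43 Å at the start of the path and a C7-O6 distance of 1.92 Å at the saddle. The guess of 1.95 Å for C7-O6 was 0.03 Å too long. The new bond has C5-C1 of length 1.54 Å at the end of the path and a C5-C1 distance of 2.22 Å at the saddle point. The guess of 2.32 Å for C5-C1 came out 0.10 Å too long. The potential aims to copy ωB97M-V/def2-TZVPD. The energy of the saddle point was lowered by three tenths of a kcal/mol, a shift fitted to DFT on steps of this kind.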